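Notes for later on one step, structures first: `CC(C)C[S@@:4](=O)[O:3][CH2:1][CH:6]=[CH2:9]>>CC(C)C[S@:4](=O)([CH2:9][CH:6]=[CH2:1])=[O:3]`.

On seeing the two sides, the forecaster thought of the driving force: it reasoned that a sulfone should be considerably more stable than a sulfinate ester holding a weaker carbon-oxygen single bond.

As drawn, from left to right, this step is a [2,3] rearrangement of an allyl sulfinate to an allyl sulfone.

Read the left side atom by atom. C1 is a methylene carbon bound to O3, and O3 is bound to S4. S4 also carries a second oxygen, doubly bound, and the isobutyl group through its methylene end. From C1 the chain goes on to C6, and C6 is double bonded to the terminal carbon C9. Now the right side. S4 is bound to C9, the second oxygen and the isobutyl group are still in place, and O3 has no bond to carbon any more. C1 is now the terminal carbon of the double bond. So in the same step C9-S4 forms and C1-O3 breaks, while C9-C6 drops to a single bond, C6-C1 rises to a double bond and O3-S4 rises to a double bond. The allyl unit ends up attached through its other end.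

The forecaster reasoned that a step with that driving force should be strongly exothermic. It concluded that the transition state should be early. The forecaster pictured C1-O3 there as only moderately stretched and C9-S4 as still long. For the forming bond it pictured sulfur as a large, polarizable atom. It reasoned that C9-S4 could carry substantial overlap even at a long distance. For the breaking bond it assumed that a limited stretch would be enough. The allyl fragment should by then take on delocalized character that the cyclic arrangement would stabilize. The forecaster judged the isobutyl group a spectator. It thought that this group should hardly change the barrier. It argued that the unsubstituted allyl unit would give the migrating fragment no extra stabilization.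

Now the calculation, geometry first. The reacting atoms form a ring of five atoms at the transition state: C1, C6, C9, S4 and O3. Take the breaking bond. In the optimised structures we have C1-O3 at 1.43 Å at the reactant end of the path and C1-O3 at 2.06 Å at the transition state. The forecast of 2.05 Å for C1-O3 came out 0.01 Å too short, which counts as a hit. Next the forming bond, from sulfur to the terminal carbon. The path finishes with C9-S4 at 1.84 Å at the product end of the path, and the saddle point has C9-S4 at 2.52 Å at the transition state. On that distance, the forecast of 2.45 Å for C9-S4 came out 0.07 Å too short, which counts as a hit.

Energies next. One convention covers all of them: barriers are counted from the reactant at its lowest located minimum; unless something else is named they are given in electronic energy, in the gas phase, at ωB97X-D/def2-TZVP//B3LYP-D3(BJ)/def2-SVP. How high is the saddle point? The calculation gives a barrier of 34.4 kcal/mol in electronic energy above the reactant at its lowest located minimum at ωB97X-D/def2-TZVP//B3LYP-D3(BJ)/def2-SVP in the gas phase. The blind forecast of 27.0 kcal/mol for the barrier in electronic energy above the reactant at its lowest located minimum at ωB97X-D/def2-TZVP//B3LYP-D3(BJ)/def2-SVP in the gas phase came out 7.4 kcal/mol too low. The step as a whole comes with a reaction energy of -14.5 kcal/mol in electronic energy between the separate, relaxed molecules of the two sides at ωB97X-D/def2-TZVP//B3LYP-D3(BJ)/def2-SVP in the gas phase.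

Back to the bonds, this time through their electrons. For the rest of these notes, by bond order is meant the Wiberg bond order in the IAO basis, by charge the IAO charge, at B3LYP-D3(BJ)/def2-SVP. The two drawn changes stand at C9-S4 with a bond order of 0.23 at the transition state and C1-O3 with a bond order of 0.36. The ring also has C6-C1 with a bond order of 1.43, C9-C6 with a bond order of 1.51 and O3-S4 with a bond order of 1.02.

Charges go in pairs, each atom read beside its own starting value. For O3 the calculation sets a charge of -0.57 e on O3 at the reactant end of the path beside a charge of -0.75 e on O3 at the transition state. S4 has a charge of 1.21 e on S4 at the reactant end of the path and a charge of 1.42 e on S4 at the transition state. At the two carbon ends of the allyl unit, C1 has a charge of -0.05 e on C1 at the reactant end of the path and a charge of -0.12 e on C1 at the transition state, and the pair for C9 is a charge of -0.27 e on C9 at the reactant end of the path and a charge of -0.25 e on C9 at the transition state.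

What about the sequence of events? Along the path C1-O3 changes before C9-S4, and along the path the bonds change in one stage. How far have the two drawn bonds come at the saddle point? C9-S4 has covered 31% of the way to its product bond order at the transition state, and C1-O3 has covered 62% of the way to its product bond order. The two forming and breaking bonds have made 46% of their change in bond order on average. That leaves the position of the saddle point on the path: the blind forecast that the transition state would be early does not hold: the saddle point is central.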